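The bonds to be made and broken can be read from the reaction as drawn: `COC(=O)[N-:2]/[N+:5](C)=[N:7]/C.COC(=O)[CH:6]=[CH2:1]>>COC(=O)[N:2]1[N:5](C)[N:7](C)[CH2:1][C@@H:6]1C(=O)OC`. As drawn, from left to right, this step is a 1,3-dipolar cycloaddition of an azimine to an alkene. Two bonds have to be made, N7-C1 and N2-C6, and none has to be broken. N7-N5 drops to a single bond, and C1-C6 drops to a single bond. The azimine `C/[N:7]=[N+:5](\C)[N-:2]C(=O)OC` is an open chain of three nitrogen atoms. Its end atom N2 carries a formal negative charge and a methoxycarbonyl group. The central atom N5 carries a formal positive charge and a methyl group, and the other end atom N7 carries a methyl group and is joined to N5 by the double bond. The alkene `[CH2:1]=[CH:6]C(=O)OC`, methyl acrylate, has a methylene end at C1; its other alkene carbon, C6, carries one hydrogen and a methoxycarbonyl group. In the new bonds, N7 is joined to the methylene carbon and N2 to the carbon that bears the ester group. The product `COC(=O)[C@H:6]1[CH2:1][N:7](C)[N:5](C)[N:2]1C(=O)OC` is one saturated five-membered ring with the atom sequence N2, N5, N7, C1, C6, and its drawing shows no formal charges. C6 is a stereocentre of the product as drawn, and the methoxycarbonyl groups on N2 and C6 stand on neighbouring ring atoms. All barriers rest on electronic energies from B3LYP-D3(BJ)/def2-SVP; the geometries are those optimised in the gas phase, and a solvent model enters by single-point energies on them; each barrier stands above the separated molecules. This step has a barrier of 4.5 kcal/mol in a conductor-like polarizable continuum model of acetonitrile and one of 3.3 kcal/mol in the SMD (solvation model based on density) continuum model of acetonitrile, a shift of -1.2 kcal/mol with the change of model. With 224 steps of this class counted, this change of model moves the barrier by -0.7 kcal/mol in the median; -1.2 kcal/mol to -0.3 kcal/mol covers eight of ten steps; this step, itself counted, lies at the lower edge of that span. With a further step of the class in view, the class's rule gives that step's barrier in the SMD model of acetonitrile as the one in the conductor-like model of acetonitrile less 0.7 kcal/mol; the margin that goes with the estimate is 0.5 kcal/mol, the farthest that the span runs from its median; such a margin leaves each model's own error aside; more than half of the median shift is margin here (0.5 kcal/mol of 0.7 kcal/mol): the direction carries to a further step, the size much less so. Carried out on this step, the rule gives 4.5 kcal/mol less 0.7 kcal/mol, that is 3.8 kcal/mol; the barrier computed in the SMD model of acetonitrile is 3.3 kcal/mol, a distance of 0.5 kcal/mol, inside the margin; the barrier in the conductor-like model of acetonitrile, left as it is, lies 1.2 kcal/mol from the value computed in the SMD model of acetonitrile. On the same geometries the more reliable ωB97M-V/def2-TZVP puts this step's gas-phase barrier 8.4 kcal/mol higher than B3LYP-D3(BJ)/def2-SVP does.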